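`CO[C:5]1=[C:1](C(F)(F)F)[C@H:7]2CC[C@@H:4]1[C:2]2=[O:6]>>CO[C:5]1=[CH:4]CC[CH:7]=[C:1]1C(F)(F)F.[C-:2]#[O+:6]`

`CO[C:5]1=[C:1](C=O)[C@H:7]2CC[C@@H:4]1[C:2]2=[O:6]>>CO[C:5]1=[CH:4]CC[CH:7]=[C:1]1C=O.[C-:2]#[O+:6]`

The two reactions drawn here belong to one class: read from left to right, each is a cheletropic loss of carbon monoxide from a cyclic ketone to a diene.

The single change between the two structures is the group on C1: a trifluoromethyl group in the trifluoromethyl member, a formyl group in the formyl member. Everything else in the drawings is shared. Each reactant is a bicyclic ketone. A six-membered carbon ring runs through C5, C1, C7, two methylene carbons and C4, and the carbonyl carbon C2 bridges the two bridgehead atoms C4 and C7, with O6 double-bonded to it. C5 and C1 are joined by the ring double bond, and C5 bears a methoxy group. In both members C7-C2 and C4-C2 break, and no new bond forms between atoms that were apart. C7-C1 rises to a double bond, C5-C4 rises to a double bond, C2-O6 rises to a triple bond, and C1-C5 drops to a single bond. The changed group sits on C1, an atom with no bond to C2; C1 is next to C7, the bridgehead at one end of a breaking bond. The products are carbon monoxide, made of C2 and O6, and a six-membered ring diene that keeps the methoxy group on C5 and the changed group on C1.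

Each structure is optimised at B3LYP-D3(BJ)/def2-SVP, and the harmonic frequencies are computed on it at the same level; a gap is called only where it is larger than 1.0 kcal/mol; every barrier below is computed at B3LYP-D3(BJ)/def2-SVP in the gas phase; a barrier means, for both members, the height above the reactant at its lowest located minimum; for the free energies every molecule counts as an ideal gas at 1 atm and 298.15 K.

For the trifluoromethyl member the barrier in electronic energy is 34.1 kcal/mol, for the formyl member it is 35.2 kcal/mol; between the two lies a gap of 1.1 kcal/mol, the trifluoromethyl member being the lower.

In free energy the barrier is 31.5 kcal/mol for the trifluoromethyl member and 31.4 kcal/mol for the formyl member; at 0.1 kcal/mol apart the two are too close to call.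

With the change of the kind of energy the trifluoromethyl member's barrier moves by -2.6 kcal/mol and the formyl member's by -3.8 kcal/mol; with its sign, as the formyl member's barrier less the trifluoromethyl member's, the gap reads +1.1 kcal/mol and then -0.1 kcal/mol: a move of 1.2 kcal/mol.

Over 320 counted pairs, made of 264 reactions of this class, 3.0 kcal/mol is the median size of a barrier's move and 0.3 kcal/mol that of a gap's; eight of ten gaps move by 0.8 kcal/mol or less; of the 131 pairs whose gap is called in electronic energy, the order is kept in free energy by 111, turned round by none and too close to call for 20; this pair is among those counted.

If a further pair of this class is in question, take the gap in electronic energy as the estimate of the gap in free energy, usually to within 0.8 kcal/mol; a barrier by itself moves by 3.0 kcal/mol in the median, at least twice as far as a gap (0.3 kcal/mol); how true the harmonic treatment is lies outside these numbers.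

Worked on this pair: a move of 1.2 kcal/mol, beyond the 0.8 kcal/mol that eight of ten keep; and the order that is called in electronic energy cannot be called in free energy.

How often such an estimate holds was counted on some computed cases of the class; for further cases it may hold less often.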